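`C1CC1[N+:1](=[CH2:8])[O-:6].C[C:9](C=O)=[CH2:5]`

Ring first: five atoms, C8, N1 and O6 from one partner, C5 and C9 from the other, in `C1CC1[N+:1](=[CH2:8])[O-:6].C[C:9](C=O)=[CH2:5]>>C[C@@:9]1(C=O)[O:6][N:1](C2CC2)[CH2:8][CH2:5]1`. On the left, N1 carries the cyclopropyl group, a double bond to C8 and the negatively charged O6. On the alkene, C9 holds a methyl group and the formyl group, and C5 is the methylene end. Reading across the arrow, C8-C5 is a new bond and O6-C9 is a new bond. C8-N1 drops to a single bond, and C5-C9 drops to a single bond. The product `C[C@:9]1(C=O)[CH2:5][CH2:8][N:1](C2CC2)[O:6]1` is a five-membered ring with N1 next to O6 and with C9 carrying the methyl and formyl groups. As drawn, from left to right, this step is a 1,3-dipolar cycloaddition of a nitrone to an alkene. The transition state is endo, with the formyl group s-cis to the reacting C5-C9 double bond.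

Note for later: one saddle point, several correct numbers. How high is the barrier of this step? From which starting point is it counted? What does it come to at other levels on the same geometries? What does a continuum solvent do to it?

Convention first: unless the sentence names something else, read every energy as electronic energy at ωB97M-V/def2-TZVP on geometries from B3LYP-D3(BJ)/def2-SVP in the gas phase and every barrier as measured from the separated molecules. The saddle point carries a barrier of 10.9 kcal/mol at ωB97M-V/def2-TZVP//B3LYP-D3(BJ)/def2-SVP in the gas phase, in electronic energy, above the separated molecules.

Starting point next. The minimum at the reactant end of the path is the complex, a zero of its own. The same saddle point also carries a barrier of 14.3 kcal/mol at ωB97M-V/def2-TZVP//B3LYP-D3(BJ)/def2-SVP in the gas phase, in electronic energy, above the complex of the two partners. How far apart do the two zeros lie? Counted from the complex of the two partners the barrier in electronic energy at B3LYP-D3(BJ)/def2-SVP in the gas phase is 5.7 kcal/mol higher than counted from the separated molecules. The depth of the complex is no sharp number here: in a double-zeta basis close partners borrow each other's basis functions, and that lowers both the complex and the transition state by a few kcal/mol against the separated molecules.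

Now the level of theory, with the structures held fixed. On the geometries optimised at B3LYP-D3(BJ)/def2-SVP, the saddle point's and those of the minima on both sides, the barrier in electronic energy above the separated molecules in the gas phase comes to 4.2 kcal/mol at B3LYP-D3(BJ)/def2-SVP, 7.0 kcal/mol at M06-2X/6-31G(d), 6.8 kcal/mol at ωB97X-D/def2-SVP and 10.9 kcal/mol at ωB97M-V/def2-TZVP. Taking the shifts one at a time, with B3LYP-D3(BJ)/def2-SVP as the reference, M06-2X/6-31G(d)//B3LYP-D3(BJ)/def2-SVP gives a barrier, counted from the separated molecules, that is 2.8 kcal/mol higher, in electronic energy in the gas phase. Likewise, with B3LYP-D3(BJ)/def2-SVP as the reference, ωB97X-D/def2-SVP//B3LYP-D3(BJ)/def2-SVP gives a barrier, counted from the separated molecules, that is 2.6 kcal/mol higher, in electronic energy in the gas phase.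

Solvent comes last. For the opening case, at B3LYP-D3(BJ)/def2-SVP, in electronic energy, a conductor-like polarizable continuum model of acetonitrile in place of the gas phase raises the barrier, counted from the separated molecules, by 1.5 kcal/mol. Staying with that solvent, at B3LYP-D3(BJ)/def2-SVP, in electronic energy, the SMD (solvation model based on density) continuum model of acetonitrile in place of the gas phase moves the barrier, counted from the separated molecules, by 0.8 kcal/mol: the two values count as about the same. Switching solvent, at B3LYP-D3(BJ)/def2-SVP, in electronic energy, a conductor-like polarizable continuum model of toluene in place of the gas phase moves the barrier, counted from the separated molecules, by 0.8 kcal/mol: the two values count as about the same. Last of the four, at B3LYP-D3(BJ)/def2-SVP, in electronic energy, the SMD (solvation model based on density) continuum model of toluene in place of the gas phase moves the barrier, counted from the separated molecules, by 0.9 kcal/mol: the two values count as about the same.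

Where does the path end? At the closed ring. The step has a reaction energy of -19.2 kcal/mol at B3LYP-D3(BJ)/def2-SVP in the gas phase, in electronic energy, between the minima at the two ends of the path. It also shows a reaction energy of -26.7 kcal/mol at ωB97M-V/def2-TZVP//B3LYP-D3(BJ)/def2-SVP in the gas phase, in electronic energy, between the minima at the two ends of the path.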